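What does this allylic thiocyanate do, and what should I allow for when I carry its barrier over to a next step of its class?

Begin with the groups on the reacting atoms in the reaction as drawn: `N#Cc1ccc([C@@H:4]([CH:9]=[CH2:1])[S:5][C:3]#[N:2])cc1>>N#Cc1ccc(/[CH:4]=[CH:9]/[CH2:1][N:2]=[C:3]=[S:5])cc1`. C4 is a stereocentre carrying one hydrogen, a benzene ring with a cyano group para to it, the sulfur S5 and the vinyl carbon C9. C9 carries one hydrogen and is doubly bonded to C1, a methylene end. S5 links C4 to C3, and C3 is triply bonded to the terminal nitrogen N2.

As drawn, from left to right, this step is a [3,3]-sigmatropic rearrangement of an allylic cyanate or thiocyanate to an isocyanate or isothiocyanate.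

S5-C4 breaks and N2-C1 forms. At the saddle point the reacting atoms form a ring of six atoms: C1, N2, C3, S5, C4 and C9. Along the carbon chain, C9-C1 drops to a single bond and C4-C9 rises to a double bond. Between nitrogen and sulfur, N2-C3 drops to a double bond and C3-S5 rises to a double bond. The new group on C1 is the isothiocyanate, and C4 is now a trans alkene carbon bearing the benzene ring and one hydrogen.

On geometries from B3LYP-D3(BJ)/def2-SVP throughout: electronic energies in the gas phase, with barriers from the reactant at its lowest located minimum. This step's barrier reads 11.9 kcal/mol at B3LYP/def2-SVP and 12.2 kcal/mol at B3LYP-D3(BJ)/def2-SVP, a move by +0.3 kcal/mol. Its class, 171 steps computed alike, has a median of -1.8 kcal/mol for that change, with eight of ten from -2.7 kcal/mol to -0.8 kcal/mol: this step lies over the upper end of that span. Take the barrier at B3LYP/def2-SVP of a next step computed alike and add the median of its class; the barrier at B3LYP-D3(BJ)/def2-SVP should lie within 1.0 kcal/mol of that: it held in eight of ten or more of these steps. With nothing added this step's barriers at B3LYP/def2-SVP and at B3LYP-D3(BJ)/def2-SVP lie 0.3 kcal/mol apart; once the median is added the distance is 2.1 kcal/mol (the sum: 10.1 kcal/mol): outside the allowance; on this step the median added makes the miss larger, not smaller. The 171 steps counted do not include this step. On the same geometries the more reliable ωB97M-V/def2-TZVP gives this step a barrier of 22.3 kcal/mol.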